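In the five-membered ring of `O=[c:5]1[o:1][c:9](-c2ccc(-c3ccccn3)o2)[n:4][s:8]1`, C5 carries an exocyclic carbonyl oxygen and lies between O1 and S8, while C9 lies between O1 and N4 and bears a furan ring, which in turn bears a pyridine ring. The step is drawn as `O=[c:5]1[o:1][c:9](-c2ccc(-c3ccccn3)o2)[n:4][s:8]1>>O=[C:5]=[O:1].c1ccc(-c2ccc([C:9]#[N+:4][S-:8])o2)nc1`. The step drawn here, read from left to right, is a loss of carbon dioxide from a 1,3,4-oxathiazol-2-one to a nitrile sulfide. In the drawing, C9-O1 and S8-C5 break, C5 leaves with O1 and its carbonyl oxygen as carbon dioxide, and C9, N4 and S8 remain as a chain on the furan ring. C5-O1 rises to a double bond.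

From the structures, the forecaster reasoned that both breaking bonds were poor bonds to begin with. The forecaster judged that the second carbon-oxygen double bond of carbon dioxide and the carbon-nitrogen triple bond would pay for their loss. The forecaster expected the furan ring to delocalise charge of the dipole and to lower the barrier a little. The forecaster reasoned that carbon dioxide would be extremely stable, but that the nitrile sulfide would be a high-energy dipole with a fragile nitrogen-sulfur bond. The forecaster concluded that the fragmentation would be uphill in electronic energy.

For the energies below, the level is ωB97M-V/def2-TZVP//B3LYP-D3(BJ)/def2-SVP in the gas phase and the energies are given in electronic energy, unless something else is named; a barrier is counted from the reactant at its lowest located minimum. The saddle point has a 43.5 kcal/mol barrier in electronic energy above the reactant at its lowest located minimum at ωB97M-V/def2-TZVP//B3LYP-D3(BJ)/def2-SVP in the gas phase. The blind forecast of 36.0 kcal/mol for the barrier in electronic energy above the reactant at its lowest located minimum at ωB97M-V/def2-TZVP//B3LYP-D3(BJ)/def2-SVP in the gas phase came out 7.5 kcal/mol too low.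

The same saddle point can be quoted in other kinds of energy. With zero-point energy counted, it stands at a 41.3 kcal/mol barrier in electronic energy with zero-point energy above the reactant at its lowest located minimum at ωB97M-V/def2-TZVP//B3LYP-D3(BJ)/def2-SVP in the gas phase. The enthalpy of activation is the enthalpy of the saddle point minus that of the reactant: the electronic energy plus the zero-point energy, the thermal energy of motion and the pressure-volume term. The calculation here has a 41.9 kcal/mol barrier in enthalpy above the reactant at its lowest located minimum at ωB97M-V/def2-TZVP//B3LYP-D3(BJ)/def2-SVP in the gas phase. Free energy enters with a 38.8 kcal/mol barrier in free energy (harmonic, 1 atm) above the reactant at its lowest located minimum at ωB97M-V/def2-TZVP//B3LYP-D3(BJ)/def2-SVP in the gas phase. A change of standard state yields a 38.8 kcal/mol barrier in free energy (harmonic, 1 M) above the reactant at its lowest located minimum at ωB97M-V/def2-TZVP//B3LYP-D3(BJ)/def2-SVP in the gas phase. The treatment of low modes brings a 39.9 kcal/mol barrier in free energy (low modes after Grimme, 1 atm) above the reactant at its lowest located minimum at ωB97M-V/def2-TZVP//B3LYP-D3(BJ)/def2-SVP in the gas phase. With both changes in place, the saddle point stands at a 39.9 kcal/mol barrier in free energy (low modes after Grimme, 1 M) above the reactant at its lowest located minimum at ωB97M-V/def2-TZVP//B3LYP-D3(BJ)/def2-SVP in the gas phase.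

Other levels of theory come next: keeping the structures of the saddle point and of the minima on both sides as B3LYP-D3(BJ)/def2-SVP gave them, the barrier in electronic energy above the reactant at its lowest located minimum in the gas phase is 35.1 kcal/mol at B3LYP-D3(BJ)/def2-SVP, 35.7 kcal/mol at B3LYP-D3(BJ)/6-31G(d), 42.4 kcal/mol at M06-2X/def2-TZVP and 43.5 kcal/mol at ωB97M-V/def2-TZVP. Against the geometry's own level, going from B3LYP-D3(BJ)/def2-SVP to B3LYP-D3(BJ)/6-31G(d)//B3LYP-D3(BJ)/def2-SVP, in electronic energy in the gas phase, moves the barrier, counted from the reactant at its lowest located minimum, by 0.6 kcal/mol, which counts as about the same. The second comparison runs the same way: going from B3LYP-D3(BJ)/def2-SVP to M06-2X/def2-TZVP//B3LYP-D3(BJ)/def2-SVP, in electronic energy in the gas phase, raises the barrier, counted from the reactant at its lowest located minimum, by 7.3 kcal/mol.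

Continuum models of the medium come last. For acetonitrile, going from the gas phase to a conductor-like polarizable continuum model of acetonitrile at B3LYP-D3(BJ)/def2-SVP, in electronic energy, moves the barrier, counted from the reactant at its lowest located minimum, by 0.1 kcal/mol, which counts as about the same. The second model of acetonitrile reads alike: going from the gas phase to the SMD (solvation model based on density) continuum model of acetonitrile at B3LYP-D3(BJ)/def2-SVP, in electronic energy, moves the barrier, counted from the reactant at its lowest located minimum, by 0.2 kcal/mol, which counts as about the same. For toluene, going from the gas phase to a conductor-like polarizable continuum model of toluene at B3LYP-D3(BJ)/def2-SVP, in electronic energy, moves the barrier, counted from the reactant at its lowest located minimum, by 0.1 kcal/mol, which counts as about the same. The second model of toluene closes the series: going from the gas phase to the SMD (solvation model based on density) continuum model of toluene at B3LYP-D3(BJ)/def2-SVP, in electronic energy, moves the barrier, counted from the reactant at its lowest located minimum, by 0.4 kcal/mol, which counts as about the same.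

The step ends with a reaction energy in electronic energy between the minima at the two ends of the path at ωB97M-V/def2-TZVP//B3LYP-D3(BJ)/def2-SVP in the gas phase that comes to 17.8 kcal/mol. The path also carries a reaction energy in electronic energy between the minima at the two ends of the path at B3LYP-D3(BJ)/def2-SVP in the gas phase that comes to 7.6 kcal/mol. The two sides show a reaction energy in electronic energy between the separate, relaxed molecules of the two sides at ωB97M-V/def2-TZVP//B3LYP-D3(BJ)/def2-SVP in the gas phase that comes to 21.9 kcal/mol. The blind forecast of 10.0 kcal/mol for the reaction energy in electronic energy between the separate, relaxed molecules of the two sides at ωB97M-V/def2-TZVP//B3LYP-D3(BJ)/def2-SVP in the gas phase came out 11.9 kcal/mol too low.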